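`CC[C:5](CC)=[O+:4][O-:9].CC[OH:3]`

What changes, atom by atom, when this alcohol meets this carbonyl oxide?

Start with the groups on the reacting atoms as drawn: two ethyl groups sit on C5, and one ethyl group sits on O3. The step, with labels on its reacting atoms, is `CC[C:5](CC)=[O+:4][O-:9].CC[OH:3]>>CC[C:5](CC)([O:4][OH:9])[O:3]CC`. As drawn, from left to right, this step is an addition of the O-H bond of a single water or alcohol molecule across a carbonyl oxide, computed in the gas phase.

The left side holds two molecules. The carbonyl oxide `CC[C:5](CC)=[O+:4][O-:9]` has a double bond between C5 and O4; O4 carries a formal positive charge, and O9, the end atom of the chain, carries a formal negative charge. Its partner is ethanol, `CC[OH:3]`, in which H3 is bonded to O3. The right side holds one molecule, `CCOC(CC)(CC)OO`, with no formal charge on any atom.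

Two bonds form and one breaks. C5-O3 forms, and the alcohol's oxygen becomes part of an ethoxy group on C5. O3-H3 is lost and O9-H3 forms, which leaves a hydroperoxy group at the end of the chain. C5-O4 drops to a single bond, and C5 on the product side has four single bonds.

The class is one in which two molecules become one; both reaction energies are differences between the separate, relaxed molecules of the two sides, product side less reactant side; energies, geometries and harmonic frequencies alike come from B3LYP-D3(BJ)/def2-SVP, gas phase. This step has an electronic reaction energy of -43.4 kcal/mol; with zero-point energy it stands at -40.1 kcal/mol: a correction of +3.3 kcal/mol. Zero-point energy is what vibrations hold even at absolute zero, and the correction is its change from the reactant side to the product side; where two molecules join, part of their translation and rotation turns into new vibrations, which add to the product side's zero-point energy. For the 30,156 computed steps of whatever class in which two molecules become one, the largest with 28 non-hydrogen atoms, the correction has a median of +4.5 kcal/mol, and four in five lie between +3.4 kcal/mol and +5.6 kcal/mol; a step of an unknown class can go by the rule by the count of molecules: add 4.5 kcal/mol to its electronic reaction energy, with a margin of 1.1 kcal/mol. That margin comes from the classes counted, most of them cycloadditions, and holds less often outside them. Taken by itself, this class has 124 counted steps with a median correction of +3.7 kcal/mol, and +2.9 kcal/mol to +4.7 kcal/mol holds four in five; this step lies inside that range. With the class known, add 3.7 kcal/mol to a further step's electronic reaction energy to get the one with zero-point energy, with a margin of 1.0 kcal/mol (how far that range reaches from its median: at least four in five of the counted steps stay within that margin); the margins told here describe the correction's spread, not the reaction energy's accuracy. For this step the estimate by the count of molecules is -38.9 kcal/mol, the computed value -40.1 kcal/mol: 1.2 kcal/mol away, outside the count's margin of 1.1 kcal/mol. The class's rule, worked likewise: -43.4 kcal/mol plus 3.7 kcal/mol gives -39.7 kcal/mol, and that lies 0.4 kcal/mol from the computed -40.1 kcal/mol, inside the class's margin of 1.0 kcal/mol; on this step the class's rule is the closer of the two.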